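Which bonds have to be made and broken in `C=C[C:5]#[N+:1][O-:4].COC(=O)[C:8]1=[CH:2]CCC1=O>>C=C[C:5]1=[N:1][O:4][C@@:8]2(C(=O)OC)C(=O)CC[C@@H:2]12`? As drawn, from left to right, this step is a 1,3-dipolar cycloaddition of a nitrile oxide to an alkene. You need two new bonds, C5-C2 and O4-C8. Does any bond come apart? The drawing shows none.

What are the two molecules? The first, `C=C[C:5]#[N+:1][O-:4]`, is a short open chain: a vinyl group stands on C5, C5 is triple-bonded to N1, and N1 is bonded to O4. N1 carries the formal positive charge and O4 the formal negative one. Its partner, `COC(=O)[C:8]1=[CH:2]CCC1=O`, is a five-membered carbocycle with the double bond C2-C8 inside the ring. What sits at the two alkene carbons? C8 bears a methyl ester group and is bonded to the ring's ketone carbon, while C2 bears one hydrogen and is bonded to a ring methylene.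

Now read the pairing off the labels: the carbon end of the nitrile oxide meets the hydrogen-bearing C2, and its oxygen end meets the ester-bearing C8. C5-N1 drops to a double bond, and C2-C8 drops to a single bond. What do you get? The product `C=C[C:5]1=[N:1][O:4][C@@:8]2(C(=O)OC)C(=O)CC[C@@H:2]12` has a new five-membered ring of C5, N1, O4, C8 and C2, fused to the carbocycle along C2-C8. Its formal charges are gone, and C8 and C2 each have a defined configuration as drawn.

A solvent model enters by single points alone, on the geometries optimised in the gas phase; the zero of every barrier is the separated molecules; barriers are told in electronic energy, at B3LYP-D3(BJ)/def2-SVP. In the gas phase this step's barrier is 5.7 kcal/mol; in a conductor-like polarizable continuum model of acetonitrile it is 6.4 kcal/mol: the change of medium shifts the barrier by +0.7 kcal/mol. Looking at all 1,540 counted steps of this class, the median shift of the barrier is +1.6 kcal/mol; eight of ten lie between +0.8 kcal/mol and +3.0 kcal/mol; this step is one of the counted; it lies below that span. When a further step of the class is taken up, the class's rule gives that step's barrier in the conductor-like model of acetonitrile as the one in the gas phase plus 1.6 kcal/mol, the margin being 1.4 kcal/mol, the span's greatest distance from the median; that margin is on the change of medium alone; more than half of the median shift is margin here (1.4 kcal/mol of 1.6 kcal/mol): the direction carries to a further step, the size much less so. Taking this step as the case, 5.7 kcal/mol plus 1.6 kcal/mol is 7.3 kcal/mol; computed in the conductor-like model of acetonitrile, the barrier is 6.4 kcal/mol, and that leaves 0.9 kcal/mol, inside the margin; without the 1.6 kcal/mol of the rule the gap is 0.7 kcal/mol, the smaller of the two: here the 1.6 kcal/mol takes the estimate further off; the margin goes by the span's longer side, so a step past the end that lies nearer the median may still be inside it.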